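A: One group differs: `[CH2:4]=[CH:5][CH2:6][S:2][C:7](=[CH2:3])C(=O)CC` has a propanoyl group on C7 and `[CH2:4]=[CH:5][CH2:6][S:2][C:7](=[CH2:3])C(C)(C)C` has a tert-butyl group on C7.

B: Where does C7 stand relative to the bonds that change?

A: Right inside them. In both members C3-C4 forms and S2-C6 breaks, while C7-S2 and C5-C6 rise to double bonds and C3-C7 and C4-C5 drop to single bonds. C7 is one of the six atoms of the ring at the transition state, and it gains no neighbour and loses none. The group is attached directly to that atom.

B: Three things are open, then. What happens to the barrier when one group replaces the other? What do the two bonds look like at each saddle point? And where does each step end?

A: Take the barrier. Unless something else is named, an energy here is an electronic energy at ωB97M-V/def2-TZVP on geometries from B3LYP-D3(BJ)/def2-SVP in the gas phase, and a barrier is counted from the reactant at its lowest located minimum. In the calculation, from the tert-butyl member to the propanoyl member the barrier in electronic energy above the reactant at its lowest located minimum at ωB97M-V/def2-TZVP//B3LYP-D3(BJ)/def2-SVP in the gas phase goes down by 3.0 kcal/mol, from 25.9 kcal/mol to 22.9 kcal/mol.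

B: Now the saddle points, bond by bond. S2 is bonded directly to C7 and carries the bond that breaks. What length does S2-C6 have there?

A: In the optimised structures, S2-C6 at the transition state of the tert-butyl member, 2.37 Å, is longer than that bond at the transition state of the propanoyl member, 2.26 Å.

B: C3 is the other neighbour of C7 in the reacting ring, and it carries the new bond. What about C3-C4?

A: At that end, C3-C4 at the transition state of the propanoyl member, 2.06 Å, is shorter than that bond at the transition state of the tert-butyl member, 2.15 Å.

B: Those are distances. How far have the two bonds come in terms of bonding?

A: For that we count bond orders, and by bond order is meant the Wiberg bond order in the IAO basis, at B3LYP-D3(BJ)/def2-SVP. Computed for both saddle points, the mean share of their change in bond order that the two forming and breaking bonds have made at the transition state of the tert-butyl member, 48%, and that at the transition state of the propanoyl member, 47%, are about the same.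

B: How evenly do the two bonds share that change?

A: Here the synchronicity at the transition state of the propanoyl member, 0.98, is larger than that at the transition state of the tert-butyl member, 0.89. And for the place on the path, the transition state is central in both members.

B: And the far end of each step, with `C=CCCC(=S)C(=O)CC` and `C=CCCC(=S)C(C)(C)C` as products?

A: For these two products, the calculation has it that the reaction energy in electronic energy between the separate, relaxed molecules of the two sides at ωB97M-V/def2-TZVP//B3LYP-D3(BJ)/def2-SVP in the gas phase for the tert-butyl member, -4.3 kcal/mol, is lower than that for the propanoyl member, -2.2 kcal/mol.

B: Does the barrier go along with the S2-C6 distance at the transition state here?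

A: In this pair the lower barrier in electronic energy above the reactant at its lowest located minimum at ωB97M-V/def2-TZVP//B3LYP-D3(BJ)/def2-SVP in the gas phase goes with the shorter S2-C6 distance at the transition state.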